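The forecaster thought of selenium before anything else when it saw this drawing: `C[C:3]#[N+:5][N-:2]c1ccccc1.C[Se][CH:6]=[CH2:1]>>C[Se][C@@H:6]1[C:3](C)=[N:5][N:2](c2ccccc2)[CH2:1]1`. The step drawn here, read from left to right, is a 1,3-dipolar cycloaddition of a nitrile imine to an alkene. Partner A is `C[C:3]#[N+:5][N-:2]c1ccccc1`, which bears N2, C3 and N5, and partner B is `[CH2:1]=[CH:6][Se]C`, which bears C1 and C6. Two bonds form, C3-C6 and N2-C1, and the product carries a five-membered ring.

Which end of each partner should do what? The forecaster reasoned that the selenium lone pair would push density onto C1 and make it the more nucleophilic alkene carbon. It expected C6 to be the more electrophilic carbon of partner B. It thought N2 would carry the larger share of nucleophilic character on partner A, and it expected C3 to be the more electrophilic end. The drawing joins C3 to C6 and N2 to C1. The forecaster concluded that this pairing would be an imperfect electronic match, and it expected the barrier to be raised by that mismatch.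

And the lengths at the saddle point, what should they be? The forecaster reasoned that the carbon end of partner A would be the stiffer and more directional one, and it expected C3-C6 to be the shorter contact on that account. It judged that N2-C1 would be the weaker interaction and the longer contact. The forecaster reasoned that the closure would be strongly exothermic, and it expected the saddle point to come early on the path.

Each of these claims needs a number before it can be believed. Any number needs its terms, and here the level is ωB97M-V/def2-TZVP//B3LYP-D3(BJ)/def2-SVP in the gas phase, the energies are given in free energy (low modes after Grimme, 1 M) and a barrier is counted from the separated molecules, unless something else is named. What sort of path joins the two sides? Along the path the bonds change in one stage. The saddle point in the calculation has a single imaginary frequency of 375i cm-1. How is that mode shared between the forming bonds? C3-C6 makes up 75% of the stretching of the two forming bonds in the imaginary mode, and N2-C1 makes up 25% of the stretching of the two forming bonds in the imaginary mode.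

How high is the climb from the separated molecules? On the geometries optimised at B3LYP-D3(BJ)/def2-SVP, the saddle point's and those of the minima on both sides, the barrier in free energy (low modes after Grimme, 1 M) above the separated molecules in the gas phase comes to 14.2 kcal/mol at B3LYP-D3(BJ)/def2-SVP, 23.0 kcal/mol at B3LYP/6-31G(d), 20.0 kcal/mol at M06-2X/def2-TZVP, 17.4 kcal/mol at ωB97X-D/def2-SVP and 17.9 kcal/mol at ωB97M-V/def2-TZVP. The blind forecast of 24.0 kcal/mol for the barrier in free energy (low modes after Grimme, 1 M) above the separated molecules at ωB97M-V/def2-TZVP//B3LYP-D3(BJ)/def2-SVP in the gas phase turned out 6.1 kcal/mol too high.

What waits at the end of the path? Next comes a reaction energy that comes to -53.0 kcal/mol between the separate, relaxed molecules of the two sides, in free energy (low modes after Grimme, 1 M) at ωB97M-V/def2-TZVP//B3LYP-D3(BJ)/def2-SVP in the gas phase.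

Where do the forming bonds stand on the way there? The path ends with C3-C6 at 1.51 Å at the product end of the path, and the optimised structure has C3-C6 at 2.27 Å at the transition state. The forecast of 2.20 Å for C3-C6 turned out 0.07 Å too short, which counts as a hit. Now the nitrogen end of the ring. The computed path ends with N2-C1 at 1.46 Å at the product end of the path, and the same structure has N2-C1 at 2.42 Å at the transition state. The forecast of 2.45 Å for N2-C1 turned out 0.03 Å too long, which counts as a hit.

What does it cost to bend the partners into that shape? The electronic distortion energy of partner B at B3LYP-D3(BJ)/def2-SVP in the gas phase, 4.2 kcal/mol, is smaller than that of partner A, 11.9 kcal/mol. Against that cost stands an electronic interaction energy of -14.8 kcal/mol between the two distorted partners at the transition state at B3LYP-D3(BJ)/def2-SVP in the gas phase.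

How far have the bonds come in order? Here by bond order is meant the Wiberg bond order in the IAO basis, by charge the IAO charge, at B3LYP-D3(BJ)/def2-SVP. The forming bonds come in at C3-C6 with a bond order of 0.26 at the transition state and N2-C1 with a bond order of 0.21. Around them the structure has C3-N5 with a bond order of 2.13, C6-C1 with a bond order of 1.67 and N5-N2 with a bond order of 1.34. C3-C6 has covered 26% of the way to its product bond order, and N2-C1 has covered 21% of the way to its product bond order. On average the two forming bonds stand at 23% of their change in bond order. On the place of the transition state along the path, the blind forecast that the transition state would be early holds: the transition state is early.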